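In `O=[C:3]1[O:9][C@H:6]2[CH:4]=[CH:11][C@:8]1(Cl)[CH:10]=[C:1]2c1ccccn1>>O=[C:3]=[O:9].Cl[c:8]1[cH:11][cH:4][cH:6][c:1](-c2ccccn2)[cH:10]1` the bonds that have to be broken are C8-C3 and C6-O9, and no bond forms between atoms that were apart. The step drawn here, read from left to right, is a retro-Diels-Alder loss of carbon dioxide from the bicyclic adduct of a 2-pyrone and an alkyne. The reactant `O=[C:3]1[O:9][C@H:6]2[CH:4]=[CH:11][C@:8]1(Cl)[CH:10]=[C:1]2c1ccccn1` is a bicycle with two bridgehead carbons, C6 and C8, linked by three bridges of two atoms each. One bridge is the lactone unit O9-C3, in which C3 carries the carbonyl oxygen and joins C8, while O9 joins C6. The second bridge is the double bond C11-C4, with a hydrogen on each carbon, C11 attached to C8 and C4 attached to C6. The third is the double bond C10-C1, with C10 attached to C8 and C1 attached to C6. Bridgehead C8 bears chlorine, and bridgehead C6 bears hydrogen. C10 carries a hydrogen, and C1 carries a pyridyl group, joined through the pyridine carbon next to the ring nitrogen. Each pair of bridges closes a six-membered ring. With C8-C3 and C6-O9 broken, the lactone bridge leaves as `O=[C:3]=[O:9]`, in which C3 bears double bonds to both oxygens. The six carbons left behind make up the new benzene ring of `Cl[c:8]1[cH:11][cH:4][cH:6][c:1](-c2ccccn2)[cH:10]1`, where C8 bears chlorine and C1 bears the pyridyl group, with C10 between them.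
The geometries come from B3LYP-D3(BJ)/def2-SVP; the barriers, electronic energies in the gas phase, count from the reactant at its lowest located minimum. +4.6 kcal/mol: by so much this step's barrier moves from B3LYP-D3(BJ)/def2-SVP, 15.9 kcal/mol, to ωB97M-V/def2-TZVP, 20.5 kcal/mol. Of its class 357 steps are computed alike: for them that move has a median of +4.8 kcal/mol, and eight of ten lie between +4.3 kcal/mol and +5.3 kcal/mol: this step lies inside that span. An estimate for a next step of the class computed alike: its barrier at B3LYP-D3(BJ)/def2-SVP and the class's median on top, 0.5 kcal/mol either way, for the barrier at ωB97M-V/def2-TZVP; eight of ten or more of the counted steps bear that out. Taken as it is, this step's barrier at B3LYP-D3(BJ)/def2-SVP misses the one at ωB97M-V/def2-TZVP by 4.6 kcal/mol; adding the median gives 20.7 kcal/mol and leaves 0.2 kcal/mol: within the allowance. The 357 steps counted include this step.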